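What has to be known before any energy is trusted? First, which groups sit on the reacting atoms. The reaction as drawn is `C[C:3](C)=[S+:6][O-:8].CC[C:9]#[C:4]C(=O)OC>>CC[C:9]1=[C:4](C(=O)OC)[C:3](C)(C)[S:6][O:8]1`. C3 carries two methyl groups and is doubly bonded to S6, which has a formal positive charge and bears O8 with a formal negative charge. In the alkyne, C9 carries an ethyl group and C4 carries the methyl ester group. As drawn, from left to right, this step is a 1,3-dipolar cycloaddition of a sulfine (a thiocarbonyl oxide) to an alkyne. Two bonds form, C3-C4 and O8-C9. C3-S6 drops to a single bond, and C4-C9, triple as drawn, stands as a double bond in the product. At the saddle point the reacting atoms form a ring of five atoms.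

The saddle point and the minima on both sides were optimised at B3LYP-D3(BJ)/def2-SVP, and every other level below is a single point on those geometries. Two questions stay open. How high is the barrier, and what does the whole step release or cost? And how far do those numbers differ from level to level? The level is B3LYP-D3(BJ)/def2-SVP in the gas phase and the energies are given in electronic energy, unless something else is named; a barrier is counted from the separated molecules.

The calculation gives a 6.9 kcal/mol barrier in electronic energy above the separated molecules at B3LYP-D3(BJ)/def2-SVP in the gas phase. For the whole step there is a reaction energy in electronic energy between the separate, relaxed molecules of the two sides at B3LYP-D3(BJ)/def2-SVP in the gas phase that comes to -68.3 kcal/mol.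

What remains of these numbers when only the basis set changes? The single point at B3LYP-D3(BJ)/def2-TZVP has a 16.1 kcal/mol barrier in electronic energy above the separated molecules at B3LYP-D3(BJ)/def2-TZVP//B3LYP-D3(BJ)/def2-SVP in the gas phase. The step as a whole comes with a reaction energy in electronic energy between the separate, relaxed molecules of the two sides at B3LYP-D3(BJ)/def2-TZVP//B3LYP-D3(BJ)/def2-SVP in the gas phase that comes to -47.6 kcal/mol. As a shift, in electronic energy in the gas phase, the change from B3LYP-D3(BJ)/def2-SVP to B3LYP-D3(BJ)/def2-TZVP//B3LYP-D3(BJ)/def2-SVP raises the barrier, counted from the separated molecules, by 9.2 kcal/mol.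

A sceptic now asks for another functional, and here it comes with its own basis set: what does M06-2X/6-31G(d) give? This single point has a 9.6 kcal/mol barrier in electronic energy above the separated molecules at M06-2X/6-31G(d)//B3LYP-D3(BJ)/def2-SVP in the gas phase. Beside it stands a reaction energy in electronic energy between the separate, relaxed molecules of the two sides at M06-2X/6-31G(d)//B3LYP-D3(BJ)/def2-SVP in the gas phase that comes to -72.7 kcal/mol. As a shift, in electronic energy in the gas phase, the change from B3LYP-D3(BJ)/def2-SVP to M06-2X/6-31G(d)//B3LYP-D3(BJ)/def2-SVP raises the barrier, counted from the separated molecules, by 2.7 kcal/mol.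

And with def2-TZVP in that basis set's place? The answer comes from M06-2X/def2-TZVP, which has an 18.0 kcal/mol barrier in electronic energy above the separated molecules at M06-2X/def2-TZVP//B3LYP-D3(BJ)/def2-SVP in the gas phase. For the whole step it has a reaction energy in electronic energy between the separate, relaxed molecules of the two sides at M06-2X/def2-TZVP//B3LYP-D3(BJ)/def2-SVP in the gas phase that comes to -54.7 kcal/mol. In electronic energy in the gas phase, the change from B3LYP-D3(BJ)/def2-SVP to M06-2X/def2-TZVP//B3LYP-D3(BJ)/def2-SVP raises the barrier, counted from the separated molecules, by 11.1 kcal/mol.

Two levels remain to be asked. What does PBE0-D3(BJ)/def2-TZVP say? It has a 15.0 kcal/mol barrier in electronic energy above the separated molecules at PBE0-D3(BJ)/def2-TZVP//B3LYP-D3(BJ)/def2-SVP in the gas phase, and with it a reaction energy in electronic energy between the separate, relaxed molecules of the two sides at PBE0-D3(BJ)/def2-TZVP//B3LYP-D3(BJ)/def2-SVP in the gas phase that comes to -55.7 kcal/mol. In electronic energy in the gas phase, the change from B3LYP-D3(BJ)/def2-SVP to PBE0-D3(BJ)/def2-TZVP//B3LYP-D3(BJ)/def2-SVP raises the barrier, counted from the separated molecules, by 8.1 kcal/mol.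

And the last one, ωB97X-D/6-311+G(d,p)? Its single point has a 15.0 kcal/mol barrier in electronic energy above the separated molecules at ωB97X-D/6-311+G(d,p)//B3LYP-D3(BJ)/def2-SVP in the gas phase, and with it a reaction energy in electronic energy between the separate, relaxed molecules of the two sides at ωB97X-D/6-311+G(d,p)//B3LYP-D3(BJ)/def2-SVP in the gas phase that comes to -62.9 kcal/mol. In electronic energy in the gas phase, the change from B3LYP-D3(BJ)/def2-SVP to ωB97X-D/6-311+G(d,p)//B3LYP-D3(BJ)/def2-SVP raises the barrier, counted from the separated molecules, by 8.2 kcal/mol.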